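Take the molecule as drawn before asking anything of it: `C/[CH:6]=[CH:7]/[CH2:9][O:2]/[CH:5]=[CH:8]\c1cccc(C(F)(F)F)c1`. O2 is an ether oxygen with two different neighbours: C9, a methylene carbon, and C5, which is doubly bonded to C8. C8 carries the aryl ring, with its trifluoromethyl group in the meta position. C6, at the end of the other double bond, carries a methyl group, and C7 lies between C6 and C9. C5, C7 and C9 carry only hydrogen.

What has to happen to these atoms? The drawing of the whole step shows it: `C/[CH:6]=[CH:7]/[CH2:9][O:2]/[CH:5]=[CH:8]\c1cccc(C(F)(F)F)c1>>C[C@H:6]([CH:7]=[CH2:9])[C@@H:8](c1cccc(C(F)(F)F)c1)[CH:5]=[O:2]`. C8-C6 forms and O2-C9 breaks. C5-O2 rises to a double bond, and C9-C7 rises to a double bond. C8-C5 drops to a single bond, and C7-C6 drops to a single bond.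

Is there a fork at all? The bonds are the same on both paths, and the difference has to be looked for elsewhere. The chair path ends in `[CH2:9]=[CH:7][C@@H:6](C)[C@H:8]([CH:5]=[O:2])c1cccc(C(F)(F)F)c1` and the boat path in `[CH2:9]=[CH:7][C@H:6](C)[C@H:8]([CH:5]=[O:2])c1cccc(C(F)(F)F)c1`. These two products are drawn alike at C8 and with opposite configuration at C6. On each path the reacting atoms form a ring of six atoms at the transition state, lying roughly as in the chair or the boat form of cyclohexane, as the names say.

Three things remain open. How far have the bonds come at each transition state? How high is each barrier? Which distance goes with the barrier?

The measure of progress needs stating: bond orders are Wiberg bond orders in the IAO basis, at B3LYP-D3(BJ)/def2-SVP. Begin with the chair path, where the saddle point has C8-C6 at 2.52 Å and O2-C9 at 2.07 Å at the chair transition state. Which of the two bonds has gone further? O2-C9 is further along than C8-C6 at the chair transition state, and the two forming and breaking bonds have made 44% of their change in bond order on average at the chair transition state.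

The same question goes to the boat path, whose saddle point has C8-C6 at 2.58 Å and O2-C9 at 2.15 Å at the boat transition state. At the boat transition state, O2-C9 is further along than C8-C6, and the two forming and breaking bonds have made 47% of their change in bond order on average at the boat transition state. Where on their paths do these saddle points stand? The transition state is central in both paths.

A distance is no energy, and the height of each saddle point still has to be brought in. What follows is electronic energy at ωB97M-V/def2-TZVP on geometries from B3LYP-D3(BJ)/def2-SVP in the gas phase wherever nothing else is named, with each barrier counted from the reactant at its lowest located minimum. For the two saddle points, going from the boat path to the chair path lowers the barrier in electronic energy above the reactant at its lowest located minimum at ωB97M-V/def2-TZVP//B3LYP-D3(BJ)/def2-SVP in the gas phase by 4.9 kcal/mol, from 34.7 kcal/mol to 29.8 kcal/mol. On that gap, the chair path is favoured over the boat path, of the paths computed.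

A sceptic asks next what the method used for the geometries gives. The barrier in electronic energy above the reactant at its lowest located minimum at B3LYP-D3(BJ)/def2-SVP in the gas phase on the boat path, 27.9 kcal/mol, is higher than that on the chair path, 23.8 kcal/mol. And what of the two products? The reaction energy in electronic energy between the separate, relaxed molecules of the two sides at ωB97M-V/def2-TZVP//B3LYP-D3(BJ)/def2-SVP in the gas phase on the boat path, -13.1 kcal/mol, and that on the chair path, -13.2 kcal/mol, are about the same.

Now the two transition states side by side, one quantity at a time. What of the overall progress? The mean share of their change in bond order that the two forming and breaking bonds have made at the boat transition state, 47%, and that at the chair transition state, 44%, are about the same. And the balance between the two bonds? The synchronicity at the boat transition state, 0.49, is smaller than that at the chair transition state, 0.55. Next comes the forming bond: C8-C6 at the boat transition state, 2.58 Å, is longer than that bond at the chair transition state, 2.52 Å. Then the breaking bond: O2-C9 at the boat transition state, 2.15 Å, is longer than that bond at the chair transition state, 2.07 Å.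

Does the O2-C9 distance at the transition state go along with the barrier?

In this pair the lower barrier in electronic energy above the reactant at its lowest located minimum at ωB97M-V/def2-TZVP//B3LYP-D3(BJ)/def2-SVP in the gas phase goes with the shorter O2-C9 distance at the transition state.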